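What does exchanging one ring substituent do to the loss of dinitrogen from this bicyclic compound? The single change is the group on one ring carbon: a nitro group in `C[C@@H]1[C@@H]([N+](=O)[O-])[C@H]2N=N[C@]1(C)N=N2`, a hydroxymethyl group in `C[C@@H]1[C@@H](CO)[C@H]2N=N[C@]1(C)N=N2`. Nothing else differs. For the nitro member the step is written `C[C@@H]1[C@@H]([N+](=O)[O-])[C@@H:2]2[N:5]=[N:1][C@@:4]1(C)[N:6]=[N:7]2>>C[C@@H]1[C@@H]([N+](=O)[O-])[CH:2]=[N:5][N:1]=[C:4]1C.[N:7]#[N:6]`.

C2 and C4 are the bridgeheads. N5 and N1 form one bridge, N6 and N7 a second, and two ring carbons the third. Two bonds break, C4-N6 and N7-C2, and N6 and N7 leave as dinitrogen. C4-N1 and C2-N5 each rise to a double bond, N6-N7 rises to a triple bond, and N5-N1 drops to a single bond. The varied group stands on the ring carbon bonded to C2. It therefore sits next to a reacting atom, while the methyl-bearing ring carbon lies between it and C4.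

Three questions are open. What happens to the barrier? Does N7-C2, the breaking bond beside the group, run ahead of C4-N6 or behind it? Where does the step end?

The level is ωB97M-V/def2-TZVP//B3LYP-D3(BJ)/def2-SVP in the gas phase and the energies are given in electronic energy, unless something else is named; a barrier is counted from the reactant at its lowest located minimum. For the barrier, going from the nitro member to the hydroxymethyl member raises the barrier in electronic energy above the reactant at its lowest located minimum at ωB97M-V/def2-TZVP//B3LYP-D3(BJ)/def2-SVP in the gas phase by 2.8 kcal/mol, from 11.5 kcal/mol to 14.3 kcal/mol.

Now the transition states, taking the bond beside the group and its partner as a pair. The bond orders are of Wiberg's kind, in the IAO basis, at B3LYP-D3(BJ)/def2-SVP. In the nitro structure, at the transition state of the nitro member, C4-N6 and N7-C2 are about equally far along. Turning to the other structure, C4-N6 and N7-C2 are about equally far along at the transition state of the hydroxymethyl member. Along the path, the transition state is central in both members. Set side by side, the two members are about the same in the mean share of their change in bond order that the two breaking bonds have made, the share of its change in bond order that C4-N6 has made, the share of its change in bond order that N7-C2 has made and the synchronicity, all at the transition state.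

Each member ends as a six-membered ring and a molecule of dinitrogen. For this end of the step, the reaction energy in electronic energy between the separate, relaxed molecules of the two sides at ωB97M-V/def2-TZVP//B3LYP-D3(BJ)/def2-SVP in the gas phase for the hydroxymethyl member, -35.0 kcal/mol, is higher than that for the nitro member, -36.7 kcal/mol.

Last comes the comparison at the geometry's own level, where the barrier in electronic energy above the reactant at its lowest located minimum at B3LYP-D3(BJ)/def2-SVP in the gas phase for the nitro member, 8.6 kcal/mol, is lower than that for the hydroxymethyl member, 11.6 kcal/mol.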